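`O=C[C:6]([CH:3]=[CH2:7])=[CH2:9].c1coc(C[CH:5]=[O:4])c1`

The ring to keep in mind has six atoms at the saddle point: C9, C6, C3, C7, O4 and C5, in the step `O=C[C:6]([CH:3]=[CH2:7])=[CH2:9].c1coc(C[CH:5]=[O:4])c1>>O=C[C:6]1=[CH:3][CH2:7][O:4][C@H:5](Cc2ccco2)[CH2:9]1`. As drawn, from left to right, this step is a hetero-Diels-Alder reaction of a diene with a heterodienophile.

Read the two partners off the drawing. In the diene `O=C[C:6]([CH:3]=[CH2:7])=[CH2:9]`, C6 carries a formyl group, holds a double bond to C9 and a single bond to C3, and C3 holds a double bond to C7. In the heterodienophile `c1coc(C[CH:5]=[O:4])c1`, C5 and O4 are the carbon and oxygen of the aldehyde group, and C5 carries a methylene group linked to a furan ring. The two ends of the diene, C9 and C7, meet the two ends of that carbon-oxygen double bond: C9-C5 forms on the carbon side, and C7-O4 forms on the oxygen side. That makes two new bonds. Inside the old diene, C9-C6 drops to a single bond, C3-C7 drops to a single bond, and C6-C3 rises to a double bond. C5-O4 drops to a single bond as well. The product `O=C[C:6]1=[CH:3][CH2:7][O:4][C@H:5](Cc2ccco2)[CH2:9]1` is a six-membered ring holding one oxygen, with the formyl group still on C6 and the furan arm still on C5.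

The saddle point is endo. It and the minima on both sides were optimised at B3LYP-D3(BJ)/def2-SVP, and every other level in these notes is a single point on those geometries. Open questions for my later self: how high is the barrier at each of those levels, how far does each number lie from the one at the level of the geometry, and what does each level give for the reaction energy?

Unless the sentence names something else, read every energy as electronic energy at B3LYP-D3(BJ)/def2-SVP in the gas phase and every barrier as measured from the separated molecules. The reference for everything below is a 16.2 kcal/mol barrier above the separated molecules, in electronic energy at B3LYP-D3(BJ)/def2-SVP in the gas phase. The first single point gives a 22.3 kcal/mol barrier above the separated molecules, in electronic energy at M06-2X/def2-TZVP//B3LYP-D3(BJ)/def2-SVP in the gas phase. The second single point brings a 22.4 kcal/mol barrier above the separated molecules, in electronic energy at ωB97M-V/def2-TZVP//B3LYP-D3(BJ)/def2-SVP in the gas phase. The third single point gives a 23.4 kcal/mol barrier above the separated molecules, in electronic energy at ωB97X-D/def2-TZVP//B3LYP-D3(BJ)/def2-SVP in the gas phase.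

Now the reaction energies, in the same order. The calculation starts from a reaction energy of -32.3 kcal/mol between the separate, relaxed molecules of the two sides, in electronic energy at B3LYP-D3(BJ)/def2-SVP in the gas phase. Next comes a reaction energy of -34.0 kcal/mol between the separate, relaxed molecules of the two sides, in electronic energy at M06-2X/def2-TZVP//B3LYP-D3(BJ)/def2-SVP in the gas phase. The second single point brings a reaction energy of -33.7 kcal/mol between the separate, relaxed molecules of the two sides, in electronic energy at ωB97M-V/def2-TZVP//B3LYP-D3(BJ)/def2-SVP in the gas phase. The third closes the line with a reaction energy of -33.1 kcal/mol between the separate, relaxed molecules of the two sides, in electronic energy at ωB97X-D/def2-TZVP//B3LYP-D3(BJ)/def2-SVP in the gas phase.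

Back to the barrier, now as shifts against the level of the geometry, with the levels in the same order once more. Going from B3LYP-D3(BJ)/def2-SVP to M06-2X/def2-TZVP//B3LYP-D3(BJ)/def2-SVP, in electronic energy in the gas phase, raises the barrier, counted from the separated molecules, by 6.1 kcal/mol. Next in line, going from B3LYP-D3(BJ)/def2-SVP to ωB97M-V/def2-TZVP//B3LYP-D3(BJ)/def2-SVP, in electronic energy in the gas phase, raises the barrier, counted from the separated molecules, by 6.2 kcal/mol. Finally, going from B3LYP-D3(BJ)/def2-SVP to ωB97X-D/def2-TZVP//B3LYP-D3(BJ)/def2-SVP, in electronic energy in the gas phase, raises the barrier, counted from the separated molecules, by 7.2 kcal/mol.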